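`CC(=O)[C:8]#[N+:4][O-:5].CCOC(=O)[C:1]#[CH:7]`

C8-C1 and O5-C7 have to be made, and C8-N4 and C1-C7 have to give up one bond each, in this drawing: `CC(=O)[C:8]#[N+:4][O-:5].CCOC(=O)[C:1]#[CH:7]>>CCOC(=O)[c:1]1[c:8](C(C)=O)[n:4][o:5][cH:7]1`. The step drawn here, read from left to right, is a 1,3-dipolar cycloaddition of a nitrile oxide to an alkyne.

Start with the left-hand molecule, a nitrile oxide carrying an acetyl group. The carbonyl carbon of that group is bonded to C8, C8 is joined to N4 by a triple bond, and N4 is joined to O5 by a single bond. N4 carries a formal plus charge and O5 a formal minus charge. The chain of C8, N4 and O5 has C8 and O5 as its two reacting ends.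

The right-hand molecule is the ethyl ester of a terminal alkyne. C1 and C7 are joined by a triple bond; C1 carries the ester group, with the ester carbonyl carbon directly on it, and C7 carries a hydrogen atom. The two alkyne carbons are therefore different, and the drawing says which way round the partners meet: C1 pairs with C8, and C7 pairs with O5. The opposite pairing leads to a different isomer, which is not the step drawn here. Neither carbonyl group has a bond that changes in this step.

What is new in the product is a five-membered ring of C1, C8, N4, O5 and C7, with no formal charges. C8-N4 and C1-C7 are now ring double bonds in a Kekulé drawing. C8 bears the acetyl group, the neighbouring C1 bears the ester group, and C7 bears its hydrogen and is bonded to O5.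

Electronic energies in the gas phase, barriers from the separated molecules; both levels on geometries from B3LYP-D3(BJ)/def2-SVP. -2.7 kcal/mol: by so much this step's barrier moves from M06-2X/def2-TZVP, 12.5 kcal/mol, to ωB97M-V/def2-TZVP, 9.8 kcal/mol. For that change the class's median is -2.9 kcal/mol over 111 steps computed alike; eight of ten lie between -3.8 kcal/mol and -1.5 kcal/mol; this step lies inside that span. For a next step of this class computed alike: add the class's median to the barrier at M06-2X/def2-TZVP and allow for 1.4 kcal/mol: in eight of ten or more of these steps the sum lay that near the barrier at ωB97M-V/def2-TZVP. For this step the sum is 9.6 kcal/mol and the barrier at ωB97M-V/def2-TZVP 9.8 kcal/mol: 0.2 kcal/mol apart, within the allowance; with nothing added the two barriers lie 2.7 kcal/mol apart; this step is itself among the 111 steps counted.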